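Start with the drawing of the starting material: `CO[C:4](=O)[C@:1]1(C)[CH:9]=[CH:5][C:7](C#N)=[CH:8]1`. It is a five-membered ring with two carbon-carbon double bonds. C1 is the one saturated ring carbon, and it carries a methyl group and an ester group, whose carbonyl carbon is C4. The ring neighbours of C1 are C8 and C9. C8 carries only a hydrogen and is double-bonded to C7, and C7 bears the cyano group. C9 also carries only a hydrogen and is double-bonded to C5, which stands between C9 and C7.

Two shifts of the ester group start from here. The one towards the cyano side is drawn as `CO[C:4](=O)[C@:1]1(C)[CH:9]=[CH:5][C:7](C#N)=[CH:8]1>>CO[C:4](=O)[C@@H:8]1[C:1](C)=[CH:9][CH:5]=[C:7]1C#N`. C4-C8 forms and C4-C1 breaks. C1-C9 rises to a double bond and C7-C5 rises to a double bond, while C8-C7 drops to a single bond and C5-C9 drops to a single bond. The ester lands on C8, right beside the carbon bearing the cyano group.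

The other shift is drawn as `CO[C:4](=O)[C@@:1]1(C)[CH:9]=[CH:5][C:7](C#N)=[CH:8]1>>CO[C:4](=O)[C@@H:9]1[C:1](C)=[CH:8][C:7](C#N)=[CH:5]1`. Its starting material is drawn as the mirror image of the one above, but either enantiomer can take either path. Here C4-C9 forms and C4-C1 breaks. C1-C8 rises to a double bond and C5-C7 rises to a double bond, while C9-C5 drops to a single bond and C7-C8 drops to a single bond. The ester lands on C9, with C5 between it and the carbon bearing the cyano group. Each product again has one saturated ring carbon, now carrying a hydrogen and the ester, and the methyl group is left on a double bond at C1.

The forecaster reasoned that the migrating ester carbon would be short of electrons. The ring should then take on partial negative charge, gathered on alternate carbons of the chain from C1 round to the receiving carbon. For the shift to C9 that chain would run C1, C8, C7, C5, C9, with charge expected on C1, C7 and C9. The cyano group on C7 should then stabilise the transition state directly. For the shift to C8 the chain would run C1, C9, C5, C7, C8, with charge expected on C1, C5 and C8. The forecaster argued that the cyano group could not spread that charge from C7. The forecaster expected that the shift to the remote carbon would have the lower barrier, and it guessed a gap between the two.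

Energies are given in electronic energy at ωB97M-V/def2-TZVP//B3LYP-D3(BJ)/def2-SVP in the gas phase and a barrier is counted from the reactant at its lowest located minimum, unless something else is named. On the two barriers, the blind forecast that the shift to the remote carbon path would have the lower barrier does not hold: the barrier in electronic energy above the reactant at its lowest located minimum at ωB97M-V/def2-TZVP//B3LYP-D3(BJ)/def2-SVP in the gas phase on the shift to the remote carbon path, 30.4 kcal/mol, is higher than that on the shift towards the group path, 28.5 kcal/mol. The blind forecast of 2.5 kcal/mol for the gap by which the shift to the remote carbon path would lie below the other, both barriers taken in electronic energy above the reactant at its lowest located minimum at ωB97M-V/def2-TZVP//B3LYP-D3(BJ)/def2-SVP in the gas phase, came out 4.4 kcal/mol too large.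

Setting the paths side by side, the shift towards the group path is favoured over the shift to the remote carbon path, of the paths computed. In numbers, the barrier in electronic energy above the reactant at its lowest located minimum at ωB97M-V/def2-TZVP//B3LYP-D3(BJ)/def2-SVP in the gas phase of the shift to the remote carbon path lies 1.9 kcal/mol above that of the shift towards the group path.

Now the saddle points themselves. The bonds to watch are C4-C8 and C4-C1 on one shift, C4-C9 and C4-C1 on the other. In the optimised structures, C4-C8 at the transition state of the shift towards the group path, 1.92 Å, and C4-C1, 1.92 Å, are about the same, and C4-C9 at the transition state of the shift to the remote carbon path, 1.92 Å, and C4-C1, 1.93 Å, are about the same. As for the place along the path, the transition state is central in both paths.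

Next, where the charge sits. By bond order is meant the Wiberg bond order in the IAO basis, by charge the IAO charge, at B3LYP-D3(BJ)/def2-SVP. The two paths are about the same in the C4-C1 distance, the charge on C4 and the charge on C1, all at the transition state. The receiving carbons carry -0.13 e on C8 at the transition state of the shift towards the group path and -0.15 e on C9 at the transition state of the shift to the remote carbon path.

Turning to the two products, the reaction energy in electronic energy between the reactant and the product, each at its lowest located minimum at ωB97M-V/def2-TZVP//B3LYP-D3(BJ)/def2-SVP in the gas phase on the shift to the remote carbon path, -3.2 kcal/mol, is higher than that on the shift towards the group path, -4.7 kcal/mol. For a second reading of the barriers, the barrier in electronic energy above the reactant at its lowest located minimum at B3LYP-D3(BJ)/def2-SVP in the gas phase on the shift towards the group path, 25.7 kcal/mol, is lower than that on the shift to the remote carbon path, 27.8 kcal/mol.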